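The forecaster thought of a ketene and an aldehyde closing a four-membered lactone ring in one concerted but strongly asynchronous move. I pin down the drawing next. Partner A is `O=[C:4]=[CH:8]F`, which bears C4 and C8, and partner B is `CC(C)[CH:5]=[O:2]`, which bears O2 and C5. C8 carries the fluorine. C5 carries the isopropyl group. C8-C5 forms and C4-O2 forms. C8-C4 and C5-O2 each drop to a single bond. The product is a four-membered ring.

Now I follow the forecaster's line, one step at a time. The forecaster reasoned that C4 would be the electrophilic site of partner A. It reasoned that the fluorine on C8 would pull electron density away and sharpen that site. The forecaster pictured O2 as the nucleophilic end of partner B. The forecaster expected O2 to attack C4 ahead of any bonding at the other end. Zwitterion-like character should then appear, with partner A taking on enolate character and C5 becoming oxocarbenium-like. C8 would swing round to C5 only once the carbon-oxygen bond had advanced.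

That gives a shape. At the transition state the forecaster expected a fairly short C4-O2 bond. The C8-C5 separation should remain long at that point. The forecaster concluded that one bond largely formed and the other just begun would put the transition state centrally along the path.

Then the height. The forecaster reasoned that partner B would be a poor nucleophile. It argued that orbital overlap in the perpendicular approach would be imperfect. The forecaster thought the fluorine would lower the climb somewhat. It expected tightening into a cyclic transition state to carry an entropic cost. The forecaster concluded with a single figure for the climb above the complex of the two partners.

I have the forecast in front of me. I open the calculation and take the items in turn.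

I start with the nature of the path. The path has a single stage. The saddle point carries a single imaginary frequency of 310i cm-1. That mode has a shape of its own. C8-C5 makes up 69% of the stretching of the two forming bonds in the imaginary mode. C4-O2 makes up 31% of the stretching of the two forming bonds in the imaginary mode.

I take the carbon-oxygen contact to begin with. The optimised structure has C4-O2 at 1.55 Å at the transition state. The forecast of 1.80 Å for C4-O2 is 0.25 Å longer than the calculated value. Next comes C4-O2 at 1.37 Å at the product end of the path.

Now the carbon-carbon contact. Here I read C8-C5 at 2.46 Å at the transition state. The forecast of 2.30 Å for C8-C5 is 0.16 Å shorter than the calculated value. The path ends with C8-C5 at 1.55 Å at the product end of the path.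

Lengths are one measure. I want a second one, for how far each bond has come. The bond orders are of Wiberg's kind, in the IAO basis and the charges are IAO charges, at B3LYP-D3(BJ)/def2-SVP. The bond order of C8-C5 at the transition state, 0.32, is smaller than that of C4-O2, 0.67. The other two changing bonds show a bond order of 1.30 for C8-C4 at the transition state and a bond order of 1.33 for C5-O2. C8-C5 has made 34% of its change in bond order. C4-O2 has made 63% of its change in bond order. On average the two forming bonds stand at 48% of their change in bond order. On the place of the saddle point along the path, the blind forecast that the transition state would be central holds: the saddle point is central.

I check the charges on the two atoms of the carbon-oxygen contact. The oxygen runs from O2 with a charge of -0.39 e at the reactant end of the path to O2 with a charge of -0.30 e at the transition state. The carbon runs from C4 with a charge of 0.40 e at the reactant end of the path to C4 with a charge of 0.42 e at the transition state.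

Energies are all that remain, and I fix the convention before I touch one. The level is ωB97M-V/def2-TZVP//B3LYP-D3(BJ)/def2-SVP in the gas phase and the energies are given in free energy (harmonic, 1 M), unless something else is named; a barrier is counted from the complex of the two partners. I begin with what each partner pays to reach its saddle shape. The electronic distortion energy of partner A at B3LYP-D3(BJ)/def2-SVP in the gas phase, 28.0 kcal/mol, is larger than that of partner B, 7.5 kcal/mol. The 28.0 kcal/mol of electronic energy to distort partner A, the 7.5 kcal/mol of electronic energy to distort partner B and the electronic interaction energy of -22.9 kcal/mol between them add up to the barrier of 12.6 kcal/mol in electronic energy above the separated molecules at B3LYP-D3(BJ)/def2-SVP in the gas phase.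

I look at the whole step once. For it the calculation gives a -32.5 kcal/mol reaction energy in free energy (harmonic, 1 M) between the minima at the two ends of the path at ωB97M-V/def2-TZVP//B3LYP-D3(BJ)/def2-SVP in the gas phase.

One number is left, the height of the step. The climb comes out as a barrier of 26.9 kcal/mol in free energy (harmonic, 1 M) above the complex of the two partners at ωB97M-V/def2-TZVP//B3LYP-D3(BJ)/def2-SVP in the gas phase. The blind forecast of 30.0 kcal/mol for the barrier in free energy (harmonic, 1 M) above the complex of the two partners at ωB97M-V/def2-TZVP//B3LYP-D3(BJ)/def2-SVP in the gas phase lies 3.1 kcal/mol over the calculated value.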